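`Clc1ccc([C:7]#[N+:9][S-:8])cc1.C[CH:4]=[CH2:6]`

Note to self on this step: read the drawing slowly, atom by atom. On the left stands a chain of three atoms, C7, N9 and S8. C7 carries a chlorophenyl ring, with the chlorine on the ring carbon opposite the one bonded to C7. N9 holds the formal plus charge and S8 the formal minus charge, and S8 has N9 as its sole neighbour. C7-N9 is drawn as a triple bond. The partner is a small alkene: C4 carries the methyl group and one hydrogen, and C6 is the methylene end, with C4-C6 drawn as a double bond.

The full step as drawn: `Clc1ccc([C:7]#[N+:9][S-:8])cc1.C[CH:4]=[CH2:6]>>C[C@@H:4]1[C:7](c2ccc(Cl)cc2)=[N:9][S:8][CH2:6]1`. As drawn, from left to right, this step is a 1,3-dipolar cycloaddition of a nitrile sulfide to an alkene.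

Two bonds form, C7-C4 and S8-C6, so the methyl-bearing carbon ends up on the aryl-bearing carbon and the methylene end on sulfur. C4-C6 drops to a single bond, and C7-N9 is drawn double on the right. The drawn product holds a ring of five atoms. The formal charges are gone on the right. The chlorophenyl ring is drawn unchanged on both sides. C4 is a stereocentre in the product as drawn, bearing the methyl group, one hydrogen, C7 and C6.

Now the path itself. What follows is electronic energy at B3LYP-D3(BJ)/def2-SVP in the gas phase wherever nothing else is named, with each barrier counted from the complex of the two partners. By bond order is meant the Wiberg bond order in the IAO basis.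

The atoms to watch are C7 and C4, and S8 and C6: at 2% of the stretch of the path in which the bonds change the electronic energy at B3LYP-D3(BJ)/def2-SVP in the gas phase is 7.9 kcal/mol above the complex of the two partners, with C7-C4 at 2.71 Å (bond order 0.05), S8-C6 at 3.01 Å (0.06).

Where does the transition state lie? The transition state lies at 38% of the stretch of the path in which the bonds change. Judged by how far the bond changes have come, the transition state is early.

What do C7-C4 and S8-C6 look like there? At 38% of the stretch of the path in which the bonds change the electronic energy at B3LYP-D3(BJ)/def2-SVP in the gas phase is 13.3 kcal/mol above the complex of the two partners, with C7-C4 at 2.28 Å (bond order 0.28), S8-C6 at 2.71 Å (0.27).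

How high is that saddle point? The calculation finds a barrier of 13.3 kcal/mol in electronic energy above the complex of the two partners at B3LYP-D3(BJ)/def2-SVP in the gas phase. Beside it stands a barrier of 15.9 kcal/mol in electronic energy above the complex of the two partners at ωB97M-V/def2-TZVP//B3LYP-D3(BJ)/def2-SVP in the gas phase. The path has a single stage.

Now C7 and C4, S8 and C6 once more: at 99% of the stretch of the path in which the bonds change the electronic energy at B3LYP-D3(BJ)/def2-SVP in the gas phase is 26.4 kcal/mol below the complex of the two partners, with C7-C4 at 1.58 Å (bond order 0.94), S8-C6 at 2.10 Å (0.89). The point at 99% of that stretch is not the path's end: its energy stands 10.8 kcal/mol above the minimum at the product end of the path. The path has a reaction energy in electronic energy between the minima at the two ends of the path at B3LYP-D3(BJ)/def2-SVP in the gas phase that comes to -37.2 kcal/mol. On the same geometries the more reliable ωB97M-V/def2-TZVP gives this step a reaction energy of -47.0 kcal/mol.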